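`C[C:8]1(C)[CH:6]=[CH:3][CH:9]=[C:1](c2ccc(Cl)cc2)[S:5]1`

Start with what you can read straight off the ring. Sulfur S5 sits between two carbons: C8 carries two methyl groups, and C1 carries a chlorophenyl group. Between them run C6, C3 and C9, each with a single hydrogen, and the drawn double bonds are C6-C3 and C9-C1. Here is the step as drawn: `C[C:8]1(C)[CH:6]=[CH:3][CH:9]=[C:1](c2ccc(Cl)cc2)[S:5]1>>C[C:8](C)=[CH:6]/[CH:3]=[CH:9]\[C:1](c1ccc(Cl)cc1)=[S:5]`. As drawn, from left to right, this step is a six-electron ring opening of a 2H-thiopyran, in which the bond from sulfur to the saturated ring carbon breaks, to an open-chain thiocarbonyl compound with a cis middle double bond.

Read the two sides against each other. S5-C8 breaks. C8-C6 rises to a double bond, and so does C3-C9, while S5-C1 rises to a double bond as well. C6-C3 and C9-C1 each drop to a single bond. The sulfur ends up on C1 alone, and C8 ends up as the dimethyl end of the chain.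

What would you expect from these structures alone? The forecaster reasoned that no intermediate was possible in such a rearrangement. The path should then run in one stage through a single transition state. The forecaster argued that a carbon-sulfur double bond would be a weak and reluctant pi bond. The open form should therefore lie above the closed ring in electronic energy, and a ring opening that climbs should have a transition state resembling the product. The forecaster thought the two methyl groups on C8 would weaken the bond being broken, and that the chlorophenyl group on C1 would lower the late part of the path through conjugation with the new thiocarbonyl. It judged the barrier from this moderate stabilization by both groups.

Now walk along the path with the calculation. Unless something else is named, an energy here is an electronic energy at B3LYP-D3(BJ)/def2-SVP in the gas phase, and a barrier is counted from the minimum at the reactant end of the path. Bond orders are Wiberg bond orders in the IAO basis. Look at S5-C8 on the climb: at 25% of the stretch of the path in which the bonds change the electronic energy at B3LYP-D3(BJ)/def2-SVP in the gas phase is 14.8 kcal/mol above the minimum at the reactant end of the path, with S5-C8 at 2.18 Å (bond order 0.78).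

Where does the transition state lie? The transition state lies at 73% of the stretch of the path in which the bonds change. The blind forecast that the transition state would be late holds: judged by how far the bond change has come at the transition state, 75% (under 40% early, over 60% late), the transition state is late; the per cent of the stretch says where it lies on the way, which is another measure. And the shape of the path? The blind forecast that the path would run in one stage holds: along the path the bonds change in one stage.

How high is the climb? The calculation gives a barrier of 32.4 kcal/mol in electronic energy above the minimum at the reactant end of the path at ωB97M-V/def2-TZVP//B3LYP-D3(BJ)/def2-SVP in the gas phase. Next to it stands a barrier of 24.6 kcal/mol in electronic energy above the minimum at the reactant end of the path at B3LYP-D3(BJ)/def2-SVP in the gas phase. The blind forecast of 29.0 kcal/mol for the barrier in electronic energy above the minimum at the reactant end of the path at B3LYP-D3(BJ)/def2-SVP in the gas phase lies 4.4 kcal/mol over the calculated value.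

Look again at S5-C8: at 100% of the stretch of the path in which the bonds change the electronic energy at B3LYP-D3(BJ)/def2-SVP in the gas phase is 23.1 kcal/mol above the minimum at the reactant end of the path, with S5-C8 at 2.88 Å (bond order 0.08). At 100% of that stretch the path is not yet at its end: the energy there lies 3.9 kcal/mol above the minimum at the product end of the path. The step as a whole has a 19.2 kcal/mol reaction energy in electronic energy between the minima at the two ends of the path at B3LYP-D3(BJ)/def2-SVP in the gas phase.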